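`C[C:4](Br)=[CH2:2].FC(F)(F)[C:8](=[O:6])[O:1][OH:7]>>C[C@@:4]1(Br)[CH2:2][O:7]1.FC(F)(F)[C:8]([OH:6])=[O:1]`

`C[C:4](Br)=[CH2:2].C[C:8](=[O:6])[O:1][OH:7]>>C[C@:4]1(Br)[CH2:2][O:7]1.C[C:8]([OH:6])=[O:1]`

As drawn, from left to right, either reaction is an epoxidation of an alkene by a peracid (the Prilezhaev reaction).

One group differs between the two structures: the substituent on C8 of the peracid, a trifluoromethyl group in the trifluoromethyl member and a methyl group in the methyl member. The alkene is the same in both: a methylene end, C2, double-bonded to C4, which carries a bromine atom and a methyl group. In either peracid, C8 bears the carbonyl oxygen O6 and the peroxide oxygen O1, and O1 is joined to the hydroxyl oxygen O7, which holds H7. The drawn change is the same in both members. O7 passes to the alkene: the new bonds C2-O7 and C4-O7 form, while O7-O1 and O7-H7 break. H7 arrives on O6, where H7-O6 forms. C2-C4 drops to a single bond, O1-C8 rises to a double bond, and C8-O6 drops to a single bond. The varied group stands directly on C8, which keeps its three neighbours as drawn and is bonded to O1 and O6, two of the peracid oxygens whose bonding partners change. The products are an epoxide whose ring holds C2, C4 and O7, with the bromine atom and the methyl group on C4, and a carboxylic acid: trifluoroacetic acid in the trifluoromethyl member, acetic acid in the methyl member.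

Which barrier is the lower is said only for gaps over 1.0 kcal/mol; the barriers are given in electronic energy, all of them at B3LYP-D3(BJ)/def2-SVP; either member's barrier starts from the separated molecules; the geometries come from the gas phase for both media.

In the gas phase the barrier is 9.2 kcal/mol for the trifluoromethyl member and 15.0 kcal/mol for the methyl member: the trifluoromethyl member has the lower barrier, by 5.8 kcal/mol.

The barriers in a conductor-like polarizable continuum model of acetonitrile are 6.4 kcal/mol for the trifluoromethyl member and 13.0 kcal/mol for the methyl member; the trifluoromethyl member's is the lower by 6.6 kcal/mol.

Set against the gas phase, the conductor-like model of acetonitrile moves the trifluoromethyl member's barrier by -2.8 kcal/mol and the methyl member's by -2.0 kcal/mol; the gap between the two, counted as the methyl member's barrier less the trifluoromethyl member's, changes from +5.8 kcal/mol to +6.6 kcal/mol, by 0.8 kcal/mol.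

Across 539 counted pairs of 397 reactions in this class, 1.7 kcal/mol is the median size of a barrier's move and 0.5 kcal/mol that of a gap's; eight of ten gaps move by 1.3 kcal/mol or less; counted over the 380 pairs whose gap is called in the gas phase: the same order in the conductor-like model of acetonitrile in 320, the other order in 3, too close to call in 57; this pair is one of those counted.

When a further pair of the class is taken up, the gap in the conductor-like model of acetonitrile is estimated as the gap in the gas phase, plus or minus 1.3 kcal/mol in eight cases of ten; the barriers themselves move at least twice as far: 1.7 kcal/mol in the median against 0.5 kcal/mol; the 1.3 kcal/mol comes from the spread of the gaps' moves and says nothing of the error of the continuum model.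

The gap of this pair moves by 0.8 kcal/mol, which lies within the 1.3 kcal/mol that covers eight cases of ten; the order of the two holds, with the trifluoromethyl member the lower in the gas phase as in the conductor-like model of acetonitrile.

How often such an estimate holds was counted on some computed cases of the class; for further cases it may hold less often.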